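The bonds to be made in `C/[N:3]=[N+:8](\C)[N-:9]C(=O)C(F)(F)F.C1CC1[C:7]#[CH:4]>>C[N:3]1[N:8](C)[N:9](C(=O)C(F)(F)F)[CH:4]=[C:7]1C1CC1` are N3-C7 and N9-C4. As drawn, from left to right, this step is a 1,3-dipolar cycloaddition of an azimine to an alkyne. Among the existing bonds, N3-N8 drops to a single bond, and C7-C4 goes from a triple to a double bond. The azimine `C/[N:3]=[N+:8](\C)[N-:9]C(=O)C(F)(F)F` is an open chain of three nitrogen atoms. Its end atom N3 carries a methyl group and is double-bonded to the middle atom N8, which bears the second methyl group and the formal positive charge. The other end atom, N9, bears the formal negative charge and a trifluoroacetyl group, attached through the carbonyl carbon. The alkyne `[CH:4]#[C:7]C1CC1` has two different ends: C7 carries a cyclopropyl group, joined through one carbon of its three-membered ring, and C4 carries a hydrogen atom. The drawing pairs these ends in one way: the methyl-bearing N3 bonds to the cyclopropyl-bearing C7, and the acylated N9 bonds to the hydrogen-bearing C4. The product `CN1C(C2CC2)=CN(C(=O)C(F)(F)F)N1C` is a five-membered ring of three adjacent nitrogen atoms and two adjacent carbon atoms, with every atom formally neutral. No structure was relaxed in a solvent model: each such model acts on the gas-phase geometries as they are; a barrier is counted from the separated molecules; every barrier here is an electronic energy at B3LYP-D3(BJ)/def2-SVP. In the gas phase this step's barrier is 6.4 kcal/mol; in a conductor-like polarizable continuum model of toluene it is 9.3 kcal/mol: the change of medium shifts the barrier by +2.9 kcal/mol. Across the 406 steps counted in this class, the shift of the barrier has +2.0 kcal/mol as its median and +0.8 kcal/mol to +3.3 kcal/mol as the span of eight in ten; this step is one of the counted; it lies within that span. When a further step of the class is taken up, to get the barrier in the conductor-like model of toluene, add 2.0 kcal/mol to the one in the gas phase; the margin on that is 1.3 kcal/mol, the span's greatest distance from the median; the margin takes up the spread of the shift: how near a continuum model comes to a real solvent is another matter; the margin of this class is larger than half of its median shift (1.3 kcal/mol against 2.0 kcal/mol): in eight of ten counted steps the barrier shifts the same way, by +0.8 kcal/mol at one end and +3.3 kcal/mol at the other. On the present step 6.4 kcal/mol plus 2.0 kcal/mol comes out at 8.4 kcal/mol, while the conductor-like model of toluene gives 9.3 kcal/mol; the two lie 0.9 kcal/mol apart, inside the margin; had nothing been added, 2.9 kcal/mol would lie between the two.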